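`CCC[N+:7](=[CH2:2])[B-:6](F)(F)[CH2:3]/[CH:1]=[CH:5]/C>>CCC[N:7]([CH2:2][C@H:5](C)[CH:1]=[CH2:3])[B:6](F)F`

`CC(C)[N+:7](=[CH2:2])[B-:6](F)(F)[CH2:3]/[CH:1]=[CH:5]/C>>CC(C)[N:7]([CH2:2][C@H:5](C)[CH:1]=[CH2:3])[B:6](F)F`

As drawn, from left to right, either reaction is a transfer of the allyl group from boron to the imine carbon within the adduct of an allylborane with an imine, over a ring of six, giving an aminoborane.

The single change between the two structures is the group on N7: the propyl member has a straight propyl chain there, bound through its end carbon, and the isopropyl member has an isopropyl group, bound through its middle carbon. Everything else is drawn alike in both members. Each reactant is a neutral molecule with two formal charges, plus on N7 and minus on B6. N7 carries a double bond to C2, a methylene end, and a single bond to B6. B6 also holds two fluorines and a butenyl chain through C3, a methylene carbon; C3 is bonded to C1, and C1 has a double bond to C5, which bears a methyl group.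

In both members the C5-C2 bond forms and the C3-B6 bond breaks. C1-C3 rises to a double bond. C5-C1 drops to a single bond. N7-C2 drops to a single bond as well. Note for later: the changed group sits on N7, which is next to C2 and to B6, the atoms where those two bonds form and break. Each product is a neutral aminoborane: N7 keeps its group and is bonded to C2 and B6, B6 keeps both fluorines, and C5 is a stereocentre carrying the methyl group, C2 and a vinyl end made of C1 and C3.

Every barrier below is computed at B3LYP-D3(BJ)/def2-SVP in the gas phase; no structure is optimised anew for the other kind of energy: geometries and harmonic frequencies are those of B3LYP-D3(BJ)/def2-SVP; a gap is called only where it is larger than 1.0 kcal/mol; both members' barriers are counted from the reactant at its lowest located minimum; the free energies are for 298.15 K, each molecule taken as an ideal gas at 1 atm.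

The propyl member comes to a barrier of 5.9 kcal/mol in electronic energy, the isopropyl member to one of 7.5 kcal/mol; the gap is 1.6 kcal/mol, and the lower barrier is the propyl member's.

For the propyl member the barrier in free energy is 7.5 kcal/mol, for the isopropyl member it is 9.1 kcal/mol, a gap of 1.6 kcal/mol with the propyl member as the lower.

The change from electronic energy to free energy moves the propyl member's barrier by +1.6 kcal/mol and the isopropyl member's by +1.6 kcal/mol; the gap, the isopropyl member's barrier less the propyl member's, stays at +1.6 kcal/mol: unchanged to the tenth.

For the 182 pairs counted in this class, which 134 reactions make up, the sizes of the moves have these medians: 1.6 kcal/mol for a barrier, 0.3 kcal/mol for a gap; for eight of ten gaps the move is 0.6 kcal/mol or less; 117 of the pairs have a gap that is called in electronic energy: in free energy the order is kept in 106 of these, turned round in none and too close to call in 11; this pair is one of those counted.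

When a further pair of the class is taken up, what the gap is in electronic energy serves as the estimate in free energy, and eight of ten stay within 0.6 kcal/mol of that; a barrier by itself moves by 1.6 kcal/mol in the median, at least twice as far as a gap (0.3 kcal/mol); none of these numbers says how accurate the harmonic treatment is.

Here the gap moves by 0.0 kcal/mol, which is within the allowance of 0.6 kcal/mol; the pair's order holds: the propyl member has the lower barrier in electronic energy and in free energy.

How often such an estimate holds was counted on some computed cases of the class; for further cases it may hold less often.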